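The reactant `CC(=O)C1C[C:8]1(C)[C:3]#[N:9]` is a cyclopropane with substituents on two of its three ring carbons. C8 is a ring carbon that carries a methyl group and the cyano group, whose carbon is C3 and whose nitrogen is N9. The neighbouring ring carbon carries an acetyl group, and the third ring member is a methylene unit. In the product `[C-:3]#[N+:9][C:8]1(C)CC1C(C)=O` the same ring, methyl group and acetyl group are drawn unchanged, and the two-atom unit is attached to C8 through nitrogen, with a formal positive charge on N9 and a formal negative charge on C3. Two bonds are involved: C8-C3 breaks, and C8-N9 forms. The triple bond between C3 and N9 is drawn as a triple bond on both sides.

The forecaster pictured the two-atom unit pivoting across C8 in one continuous swing, and it expected no intermediate on the way. The forecaster reasoned that the saddle point would have the flavour of an ion pair, with negative charge on the migrating unit and positive charge on C8. The tertiary nature of C8 was expected to help such a cation. The forecaster thought that a carbon in a three-membered ring would tolerate cationic character poorly. The acetyl group on the next ring carbon was expected to pull charge away and add to the cost. The barrier should therefore lie above that of an ordinary tertiary alkyl nitrile, in the forecaster's view. The forecaster assumed that the isonitrile would be the less stable isomer, so it expected a saddle point closer to the product side. The forecaster inferred that the old bond to C3 would have to be largely gone before the contact to N9 tightened.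

Following the path needs two conventions. For the energies, unless something else is named, an energy here is an electronic energy at B3LYP-D3(BJ)/def2-SVP in the gas phase, and a barrier is counted from the minimum at the reactant end of the path. For the bonds, the bond orders are of Wiberg's kind, in the IAO basis and the charges are IAO charges.

The place to begin is the triangle made by C8, C3 and N9, where both distances from C8 can be read side by side: at 26% of the stretch of the path in which the bonds change the electronic energy at B3LYP-D3(BJ)/def2-SVP in the gas phase is 60.3 kcal/mol above the minimum at the reactant end of the path, with C8-N9 at 2.00 Å (bond order 0.24), C8-C3 at 1.64 Å (0.76). The next question is where the top of the profile sits, and the transition state comes at 39% of the stretch of the path in which the bonds change. The top itself corresponds to a barrier in electronic energy above the minimum at the reactant end of the path at B3LYP-D3(BJ)/def2-SVP in the gas phase that comes to 63.4 kcal/mol. A single-point energy on the same geometries yields a barrier in electronic energy above the minimum at the reactant end of the path at ωB97M-V/def2-TZVP//B3LYP-D3(BJ)/def2-SVP in the gas phase that comes to 58.9 kcal/mol. On the height of the climb, the blind forecast of 62.0 kcal/mol for the barrier in electronic energy above the minimum at the reactant end of the path at B3LYP-D3(BJ)/def2-SVP in the gas phase came out 1.4 kcal/mol too low, which counts as a hit. The blind forecast that the transition state would be late does not hold: judged by how far the bond changes have come, the transition state is central.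

How do the two bonds from C8 share the motion? Each has a midpoint of its own. In the calculation C8-C3 is half changed at 44% of the stretch of the path in which the bonds change, and C8-N9 is half changed at 47% of that stretch. Now the sequence: the blind forecast that C8-C3 would change before C8-N9 along the path stays open: the calculation does not settle it.

Beyond the saddle point the thing to look at is again the pair of distances from C8, now with nitrogen as the near atom: at 74% of the stretch of the path in which the bonds change the electronic energy at B3LYP-D3(BJ)/def2-SVP in the gas phase is 52.2 kcal/mol above the minimum at the reactant end of the path, with C8-N9 at 1.56 Å (bond order 0.79), C8-C3 at 2.05 Å (0.19). As to the shape of the whole path, the blind forecast that the path would run in one stage holds: along the path the bonds change in one stage.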